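`FC(F)(F)c1ccc([N:2]=[N+:1]=[N-:9])cc1.COC(=O)C[C:5]#[CH:3]>>COC(=O)C[c:5]1[n:2](-c2ccc(C(F)(F)F)cc2)[n:1][n:9][cH:3]1`

`N#CC[N:2]=[N+:1]=[N-:9].COC(=O)C[C:5]#[CH:3]>>COC(=O)C[c:5]1[n:2](CC#N)[n:1][n:9][cH:3]1`

The pair shown is made of two reactions of a single class: each time, from left to right as drawn, a 1,3-dipolar cycloaddition of an azide to an alkyne.

The single change between the 4-(trifluoromethyl)phenyl member and the cyanomethyl member is the group on N2. On the left-hand side of each reaction stand two molecules: an azide, with the chain N2, N1, N9, and an alkyne, with C5 and C3 joined by a triple bond. C3 carries a hydrogen, and C5 carries a methylene group that bears a methyl ester. On the right-hand side stands one molecule, with a five-membered ring of three nitrogen and two carbon atoms. In both members the right-hand side has two bonds that the left-hand side has not: N2-C5 and N9-C3, the new bonds that close the ring. No link between two atoms is gone. The C5-C3 triple bond of the left-hand side is a ring bond on the right, and N1-N9, the end bond of the azide chain, is a ring bond there as well. On either side the varied group is bonded directly to N2, an atom whose bonds change; on the right-hand side N2 is also the ring neighbour of C5. In the 4-(trifluoromethyl)phenyl member N2 bears a benzene ring through one of its carbons, and the trifluoromethyl group stands on the ring carbon opposite, further off from the atoms whose bonds change. In the cyanomethyl member N2 bears a methylene carbon, and the cyano group stands on that carbon.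

Lower means further towards the negative; at 1.0 kcal/mol or less apart, two reaction energies are too close to call; structures are not part of the comparison: reactants and products are those optimised at B3LYP-D3(BJ)/def2-SVP for both levels; what is compared throughout is the electronic reaction energy in the gas phase; right-hand side less left-hand side, taken between the separate, relaxed molecules of the two sides: that is either member's reaction energy.

At B3LYP-D3(BJ)/def2-SVP, -72.9 kcal/mol is computed as the reaction energy of the 4-(trifluoromethyl)phenyl member, -79.7 kcal/mol as that of the cyanomethyl member, so that the cyanomethyl member lies 6.8 kcal/mol lower.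

The 4-(trifluoromethyl)phenyl member's reaction energy at B3LYP-D3(BJ)/def2-TZVP amounts to -64.8 kcal/mol, the cyanomethyl member's to -70.7 kcal/mol; the two differ by 5.9 kcal/mol, with the cyanomethyl member the lower.

Subtracting the 4-(trifluoromethyl)phenyl member's reaction energy from the cyanomethyl member's gives the energy of a formal exchange: the cyanomethyl member's reaction forwards, the 4-(trifluoromethyl)phenyl member's backwards.

On going from B3LYP-D3(BJ)/def2-SVP to B3LYP-D3(BJ)/def2-TZVP the reaction energy of the 4-(trifluoromethyl)phenyl member shifts by +8.1 kcal/mol, the one of the cyanomethyl member by +9.0 kcal/mol; with its sign, the difference is -6.8 kcal/mol before and -5.9 kcal/mol after the change, 0.9 kcal/mol apart.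

Within the class (697 counted pairs from 504 reactions), signs aside, the median is 8.3 kcal/mol for a reaction energy's shift and 0.5 kcal/mol for a difference's change, and 0.9 kcal/mol bounds the change in eight pairs out of ten; of 438 pairs with a lower member at B3LYP-D3(BJ)/def2-SVP, that member is still the lower at B3LYP-D3(BJ)/def2-TZVP in 390, the other one in none, and the call is too close in 48; the pairs counted for the class include this pair.

On a further pair from this class, take the difference as it stands at B3LYP-D3(BJ)/def2-SVP and use that value at B3LYP-D3(BJ)/def2-TZVP: eight pairs out of ten stay within 0.9 kcal/mol; of the 438 ranked pairs the ranking survives in 390; a difference changes by 0.5 kcal/mol in the median, a reaction energy on its own shifts by 8.3 kcal/mol: at least twice as much; what is measured is the change of level, not the error of either level.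

The rule, applied to this pair, misses by 0.9 kcal/mol, within the 0.9 kcal/mol allowed; and the cyanomethyl member keeps the lower reaction energy from B3LYP-D3(BJ)/def2-SVP to B3LYP-D3(BJ)/def2-TZVP.

How often such an estimate holds was counted on some computed cases of the class; for further cases it may hold less often.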